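As drawn, `C[N:1]1[CH2:5][C@@H:9](C(F)(F)F)[C:8]1=O` is a four-membered ring made of N1, C5, C9 and C8. N1 carries a methyl group, C8 carries the carbonyl oxygen, C9 carries the trifluoromethyl group, and C5 is a plain methylene. The products are `C[N:1]=[C:8]=O` and `[CH2:5]=[CH:9]C(F)(F)F`. To reach them, C9-C8 breaks and C5-N1 breaks. C9-C5 rises to a double bond, and N1-C8 rises to a double bond as well.

From these structures the forecaster reasoned that a four-centre splitting of this kind is thermally disfavoured. It expected a climb above that of ordinary pericyclic reactions, yet it expected one below plain bond homolysis. The nitrogen lone pair should, in the forecaster's view, support the departing isocyanate unit. The forecaster thought that the trifluoromethyl group would offer C9 scant support. For the energy balance, the forecaster argued that opening the small ring would pay back part of the cost. It expected that this repayment would not cover the two lost single bonds and the lost amide stabilisation, so the products should lie somewhat above the reactant.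

A convention comes before any value: energies are given in electronic energy at ωB97M-V/def2-TZVP//B3LYP-D3(BJ)/def2-SVP in the gas phase, unless something else is named, and a barrier is counted from the reactant at its lowest located minimum. For the splitting of the ring the calculation finds a 60.6 kcal/mol barrier in electronic energy above the reactant at its lowest located minimum at ωB97M-V/def2-TZVP//B3LYP-D3(BJ)/def2-SVP in the gas phase. Against that value, the blind forecast of 58.0 kcal/mol for the barrier in electronic energy above the reactant at its lowest located minimum at ωB97M-V/def2-TZVP//B3LYP-D3(BJ)/def2-SVP in the gas phase was 2.6 kcal/mol too low. The balance between the two sides comes out as an 18.5 kcal/mol reaction energy in electronic energy between the separate, relaxed molecules of the two sides at ωB97M-V/def2-TZVP//B3LYP-D3(BJ)/def2-SVP in the gas phase. The blind forecast of 8.0 kcal/mol for the reaction energy in electronic energy between the separate, relaxed molecules of the two sides at ωB97M-V/def2-TZVP//B3LYP-D3(BJ)/def2-SVP in the gas phase was 10.5 kcal/mol too low.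

The same saddle point can be quoted with other numbers once the method is exchanged on fixed geometries: with the saddle point and the minima on both sides kept as optimised at B3LYP-D3(BJ)/def2-SVP, the barrier in electronic energy above the reactant at its lowest located minimum in the gas phase comes to 58.9 kcal/mol at B3LYP-D3(BJ)/def2-SVP, 57.1 kcal/mol at B3LYP/6-31G(d), 66.1 kcal/mol at PBE0-D3(BJ)/def2-SVP, 68.3 kcal/mol at ωB97X-D/def2-SVP and 60.6 kcal/mol at ωB97M-V/def2-TZVP. Each alternative can also be set against the method of the geometry itself. In the first case, going from B3LYP-D3(BJ)/def2-SVP to B3LYP/6-31G(d)//B3LYP-D3(BJ)/def2-SVP, in electronic energy in the gas phase, lowers the barrier, counted from the reactant at its lowest located minimum, by 1.8 kcal/mol. With another hybrid functional, going from B3LYP-D3(BJ)/def2-SVP to PBE0-D3(BJ)/def2-SVP//B3LYP-D3(BJ)/def2-SVP, in electronic energy in the gas phase, raises the barrier, counted from the reactant at its lowest located minimum, by 7.2 kcal/mol. For the remaining small-basis method, going from B3LYP-D3(BJ)/def2-SVP to ωB97X-D/def2-SVP//B3LYP-D3(BJ)/def2-SVP, in electronic energy in the gas phase, raises the barrier, counted from the reactant at its lowest located minimum, by 9.4 kcal/mol.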